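What could the forecaster see, and what not? It had the two drawn structures, the list of bonds that change, the level and the medium. It had no energy, no distance and no bond order. The reactant is `[H]/N=[C:8](/[N:2]=[CH:6]\[CH:4]=N\[H])[NH:5]C` and the product is `[H]/N=[C:4](/[CH2:6][N:2]=[C:8]=N)[NH:5]C`. Read side by side, the drawings say this much: C6-H4 forms and C4-H4 breaks, so H4 leaves one carbon for its neighbour. N5-C4 forms and N5-C8 breaks, so the methylamino nitrogen changes its carbon as well. Both sides are one molecule, and the reacting atoms form a ring of six at the saddle point.

What has to be known to name a barrier from that alone? The forecaster pictured a saddle point in which the hydrogen bridges two carbons while the nitrogen is shared between one of them and a third. It reasoned that such a doubly bridged arrangement would cost the reactant its conjugation before the new pi systems of the product could pay anything back. It thought that the lone pair on the nitrogen would help the attack on the aldimine carbon, but it expected the neighbouring groups to stabilise the arrangement only slightly. For the hydrogen the forecaster assumed a place roughly equidistant between the two carbons, as it thought usual for a shift between adjacent atoms. The breaking bond from nitrogen should, in the forecaster's view, be well stretched but not severed. The forecaster judged the bond changes to be evenly advanced and the reaction close to thermoneutral, so it expected a central transition state.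

Now the geometry. Where do the four bonds stand at the saddle point? The calculation gives lengths of 1.52 Å for C6-H4 and 1.58 Å for N5-C4 and 1.40 Å for C4-H4 and 1.63 Å for N5-C8 at the transition state.

Distances alone do not say how much bonding is left, and a scale is needed for that: bond orders are Wiberg bond orders in the IAO basis and charges are IAO charges, at B3LYP-D3(BJ)/def2-SVP on the data set's geometries. On the hydrogen, the calculation gives C6-H4 with a bond order of 0.34 at the transition state and C4-H4 with a bond order of 0.41. On the nitrogen, it gives N5-C4 with a bond order of 0.76 and N5-C8 with a bond order of 0.72. How far has each bond come between the two drawings? For the hydrogen pair: C6-H4 has made 37% of its change in bond order, and C4-H4 has made 55% of its change in bond order. For the nitrogen pair: N5-C4 has made 66% of its change in bond order, and N5-C8 has made 33% of its change in bond order. Bond by bond, the changes are less evenly advanced than the forecaster judged. Over all four, on average the four forming and breaking bonds stand at 48% of their change in bond order. How evenly the changes are spread is put by the calculation as a synchronicity of 0.82 at the transition state.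

Does charge pile up anywhere? The calculation finds 0.05 e on H4 at the transition state, -0.20 e on N5 and 0.31 e on C8.

Only now does the height become the question, and a convention has to be fixed: barriers are counted from the reactant as the data set optimised it on its own; unless something else is named they are given in electronic energy, in the gas phase, at B3LYP-D3/TZVP. The RGD1 data set gives the energies, at B3LYP-D3/TZVP; ours, on the set's geometries, are the bond orders and charges, at B3LYP-D3(BJ)/def2-SVP; the set assigned the saddle point to this reaction with a trained classifier, and it reports no path followed from it at a DFT level. The calculation gives a 71.5 kcal/mol barrier in electronic energy at B3LYP-D3/TZVP in the gas phase (above the reactant as the data set optimised it on its own). Between the two sides it gives a -10.3 kcal/mol reaction energy in electronic energy at B3LYP-D3/TZVP in the gas phase (between the molecules of the two sides, each as the data set optimised it on its own). For the way back it gives an 81.8 kcal/mol reverse barrier in electronic energy at B3LYP-D3/TZVP in the gas phase (above the product as the data set optimised it on its own).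

That leaves the comparison, item by item. On the forming bond to hydrogen: the blind forecast of 1.38 Å for C6-H4 at the transition state is 0.14 Å shorter than the calculated value and counts as a hit. On the breaking bond from nitrogen: the forecast of 1.95 Å for N5-C8 is 0.32 Å longer than the calculated value. On the place of the saddle point between the two sides: the blind forecast that the transition state would be central holds: the transition state is central. On the height: the blind forecast of 52.0 kcal/mol for the barrier in electronic energy at B3LYP-D3/TZVP in the gas phase (above the reactant as the data set optimised it on its own) lies 19.5 kcal/mol under the calculated value.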